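Bonds to make and break, read off `FC(F)(F)O[C@H:1]([CH:8]=[CH2:5])[O:6][C:3]#[N:4]>>FC(F)(F)O/[CH:1]=[CH:8]\[CH2:5][N:4]=[C:3]=[O:6]`: N4-C5 forms and O6-C1 breaks, one new bond and one lost. The left side is `C=C[C@H](OC#N)OC(F)(F)F`, the right side `O=C=NC/C=C\OC(F)(F)F`. As drawn, from left to right, this step is a [3,3]-sigmatropic rearrangement of an allylic cyanate or thiocyanate to an isocyanate or isothiocyanate.

Notes on the left side. C1 is the stereocentre as drawn, and it carries four things: one hydrogen, the trifluoromethoxy group, C8 of the vinyl unit, and O6. C8 carries one hydrogen and is double-bonded to C5, the methylene end of the vinyl unit, with two hydrogens on it. O6 links C1 to C3, and C3 is the carbon of the cyano group, triple-bonded to N4. C3 has just O6 and N4 as partners, and N4 has just C3.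

Walk the atoms as two chains of three: C1, C8, C5 on one side and O6, C3, N4 on the other. On the left side of the reaction, O6-C1 ties the chains at one end. On the right side, N4-C5 ties them at the other end. At the saddle point the reacting atoms form a ring of six atoms: C1, C8, C5, N4, C3, O6.

The rest of the bookkeeping goes along the chains. C1-C8 rises to a double bond and C8-C5 drops to a single bond, which moves the alkene one place along the carbon chain. C3-O6 rises to a double bond and N4-C3 drops from triple to a double bond, which leaves C3 with two double bonds, one to O6 and one to N4.

Notes on the right side. The isocyanate group hangs from the C5 methylene through N4, and O6 is now a terminal oxygen on C3. C1 has become an alkene carbon, the stereocentre is gone, and C1 keeps its hydrogen and the trifluoromethoxy group. The alkene is drawn cis, with the trifluoromethoxy group and C5 on the same side of it.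

Substituents at the reacting atoms, as drawn: the trifluoromethoxy group sits on C1, at the end where the old bond breaks. C5, at the end where the new bond forms, bears two hydrogens, and C8 in the middle bears one.

A bond's progress is the share made of its change in Wiberg bond order from end to end of the path; the energies, electronic, in the gas phase, at B3LYP-D3(BJ)/def2-SVP, count from the minimum at the reactant end of the path. 14.5 kcal/mol is the barrier, -29.6 kcal/mol the reaction energy. At the saddle point N4-C5 measures 2.49 Å (bond order 0.17) and O6-C1 measures 2.05 Å (bond order 0.31). There the two forming and breaking bonds have come 40% of their way on the mean; in its class, 162 steps computed alike, the median is 38% and eight of ten lie between 34% and 41%: this step lies at the upper edge of that span, within a point of its end. Of these steps the half with a reaction energy of -29.8 kcal/mol or under has its saddle points at a median of 36%, the other half at 40%: in this class the bonds have come less far at the saddle points of the more downhill steps; this step is of the less downhill half. Three classes, computed alike and ordered by their median reaction energies, each with that median and, behind it, the median of how far the bonds have come at its saddle points: a Diels-Alder reaction with an alkyne as the dienophile, 78 steps: -54.9 kcal/mol, 29%; this step's class, 162 steps: -29.8 kcal/mol, 38%; a [1,5]-sigmatropic shift of a silyl group around a cyclopentadiene ring, 152 steps: +1.4 kcal/mol, 51%. A next step of this step's class has 4 points to allow for around the class's median: eight of ten or more of its steps keep within that; less far the more downhill that next step is.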